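Look at what sits around the sulfur in `C[C:3]1(C)[S:5][CH:2]=[CH:4][CH:6]=[C:1]1c1ccccc1Cl`. The ring has six atoms, one of them sulfur. On one side of S5 you find C3, a saturated carbon with two methyl groups. On the other side stands C2, which carries one hydrogen. Next to C3 lies C1, and C1 bears an ortho-chlorophenyl group. Here is the step as drawn: `C[C:3]1(C)[S:5][CH:2]=[CH:4][CH:6]=[C:1]1c1ccccc1Cl>>C[C:3](C)=[C:1](c1ccccc1Cl)/[CH:6]=[CH:4]\[CH:2]=[S:5]`.

As drawn, from left to right, this step is a six-electron ring opening of a 2H-thiopyran, in which the bond from sulfur to the saturated ring carbon breaks, to an open-chain thiocarbonyl compound with a cis middle double bond.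

What happens to the bonds? S5-C3 breaks. S5-C2 rises to a double bond, C3-C1 rises to a double bond, and C6-C4 rises to a double bond. C1-C6 drops to a single bond, and C4-C2 drops to a single bond.

What would you expect from the structures alone? The forecaster reasoned that the tertiary carbon-sulfur bond would be weak. It thought the tetrasubstituted new alkene would help the open form. The forecaster argued that a carbon-sulfur double bond would be a poor return for the lost single bond and ring conjugation. It concluded that the open form should lie above the ring. It reasoned that the forward barrier should be that gap plus the barrier of the reverse closure.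

How high is the climb, then? Unless something else is named, barriers are counted from the reactant at its lowest located minimum and given in electronic energy, in the gas phase, at ωB97M-V/def2-TZVP//B3LYP-D3(BJ)/def2-SVP. The calculation gives a 30.0 kcal/mol barrier at ωB97M-V/def2-TZVP//B3LYP-D3(BJ)/def2-SVP in the gas phase, in electronic energy, above the reactant at its lowest located minimum. The blind forecast of 24.0 kcal/mol for the barrier in electronic energy above the reactant at its lowest located minimum at ωB97M-V/def2-TZVP//B3LYP-D3(BJ)/def2-SVP in the gas phase proved 6.0 kcal/mol too low.

Does the starting point matter? Shift it and you get a 29.3 kcal/mol barrier at ωB97M-V/def2-TZVP//B3LYP-D3(BJ)/def2-SVP in the gas phase, in electronic energy, above the minimum at the reactant end of the path.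

Now keep the geometries and change the method. The barrier in electronic energy above the reactant at its lowest located minimum in the gas phase, always with the saddle point and the minima on both sides as optimised at B3LYP-D3(BJ)/def2-SVP, comes to 21.7 kcal/mol at B3LYP-D3(BJ)/def2-SVP, 20.9 kcal/mol at B3LYP-D3(BJ)/6-31G(d), 27.7 kcal/mol at M06-2X/6-31G(d), 27.5 kcal/mol at ωB97X-D/6-311+G(d,p) and 30.0 kcal/mol at ωB97M-V/def2-TZVP. Look at each change on its own. In electronic energy in the gas phase, the change from B3LYP-D3(BJ)/def2-SVP to B3LYP-D3(BJ)/6-31G(d)//B3LYP-D3(BJ)/def2-SVP moves the barrier, counted from the reactant at its lowest located minimum, by 0.8 kcal/mol: the two values count as about the same. Next, in electronic energy in the gas phase, the change from B3LYP-D3(BJ)/def2-SVP to M06-2X/6-31G(d)//B3LYP-D3(BJ)/def2-SVP raises the barrier, counted from the reactant at its lowest located minimum, by 6.0 kcal/mol. In the same way, in electronic energy in the gas phase, the change from B3LYP-D3(BJ)/def2-SVP to ωB97X-D/6-311+G(d,p)//B3LYP-D3(BJ)/def2-SVP raises the barrier, counted from the reactant at its lowest located minimum, by 5.8 kcal/mol.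

What does a continuum around the molecule do to the climb? At B3LYP-D3(BJ)/def2-SVP, in electronic energy, a conductor-like polarizable continuum model of acetonitrile in place of the gas phase moves the barrier, counted from the reactant at its lowest located minimum, by 0.1 kcal/mol: the two values count as about the same; at B3LYP-D3(BJ)/def2-SVP, in electronic energy, the SMD (solvation model based on density) continuum model of acetonitrile in place of the gas phase moves the barrier, counted from the reactant at its lowest located minimum, by 0.1 kcal/mol: the two values count as about the same. Then, at B3LYP-D3(BJ)/def2-SVP, in electronic energy, a conductor-like polarizable continuum model of toluene in place of the gas phase moves the barrier, counted from the reactant at its lowest located minimum, by 0.1 kcal/mol: the two values count as about the same; at B3LYP-D3(BJ)/def2-SVP, in electronic energy, the SMD (solvation model based on density) continuum model of toluene in place of the gas phase moves the barrier, counted from the reactant at its lowest located minimum, by 0.4 kcal/mol: the two values count as about the same.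

Where does the step lead? The step ends with a reaction energy of 19.8 kcal/mol at ωB97M-V/def2-TZVP//B3LYP-D3(BJ)/def2-SVP in the gas phase, in electronic energy, between the reactant and the product, each at its lowest located minimum. The blind forecast of 9.0 kcal/mol for the reaction energy in electronic energy between the reactant and the product, each at its lowest located minimum at ωB97M-V/def2-TZVP//B3LYP-D3(BJ)/def2-SVP in the gas phase proved 10.8 kcal/mol too low. The path shows a reaction energy of 22.7 kcal/mol at ωB97M-V/def2-TZVP//B3LYP-D3(BJ)/def2-SVP in the gas phase, in electronic energy, between the minima at the two ends of the path. The same path has a reaction energy of 17.4 kcal/mol at B3LYP-D3(BJ)/def2-SVP in the gas phase, in electronic energy, between the minima at the two ends of the path.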